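A: The forecaster thought the furan should make a poor partner in this step: `C(=C\[CH:8]=[CH:3]\C(=O)N1CCN(CC1)C)/[C@@H](Cc1cc(c(cc1)OC)OC)O.[cH:9]1[cH:4]o[cH:7][cH:6]1>>O(c1c(ccc(C[C@H](/C=C/[C@H:8]2[C@@H:3]([C@@H:4]3O[C@H:7]2[CH:6]=[CH:9]3)C(N2CCN(C)CC2)=O)O)c1)OC)C`.

B: What kind of step is it?

A: In kind, the step is a Diels-Alder reaction.

B: Which atoms join?

A: In the product C7 is bonded to C8 and C4 to C3, so C8-C7 and C3-C4 are the two new bonds. C8-C3 drops to a single bond, and C6-C9 rises to a double bond. An oxygen atom bridges C4 and C7 in the product.

B: What did the forecaster make of the barrier?

A: It reasoned that the furan would give up its ring stabilisation. It also expected the amide to be a weak acceptor, with nitrogen donation reducing its pull on the alkene.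

B: And the vinyl group on C8?

A: The forecaster expected the conjugation of that group to be partly lost at the transition state. It also expected the group to hinder approach at C8. The forecaster concluded that all these factors should push the barrier up.

B: And the two forming bonds?

A: The forecaster reasoned that electron density would flow from the furan to the acceptor. It judged that C8 would be the electrophilic end and that negative charge would build up on C3 next to the amide carbonyl. It expected the vinyl group to temper the difference between the two bonds without reversing it.

B: How short did it picture them?

A: The forecaster reasoned that an unfavourable addition of the furan should have a late transition state with fairly short forming bonds. It guessed that C8-C7 would be the shorter of the two and C3-C4 clearly longer.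

B: What does the calculation have to say?

A: The source of energies and coordinates is a neural network potential named OrbMol v2. The potential approximates ωB97M-V/def2-TZVPD. Energies and geometries both include a correction from a small network trained on like steps at the potential's target DFT level. The measure is gas-phase electronic energy, from the two partners' complex.

B: How high is the step?

A: The reactants face a barrier that comes to 26.7 kcal/mol. The blind forecast of 26.0 kcal/mol for the barrier proved 0.7 kcal/mol too low. One conformer and arrangement of the partners was followed, and a lower one is not ruled out.

B: And the two sides of the step?

A: Next comes a reaction energy of -5.9 kcal/mol from one end of the path to the other. The two new bonds stand as C8-C7 at 1.56 Å at the path's product end and C3-C4 at 1.57 Å at the path's product end.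

B: How far have the bonds changed at the saddle point?

A: GFN2-xTB yielded the Wiberg bond orders and the charges. The two forming bonds show a C8-C7 bond order of 0.36 at the transition state and a C3-C4 bond order of 0.36. The alkene of the substrate stands at a C8-C3 bond order of 1.40. Around the furan carbons the calculation yields a C7-C6 bond order of 1.30, a C6-C9 bond order of 1.56 and a C9-C4 bond order of 1.30.

B: Now the distances.

A: The saddle point has C8-C7 at 2.09 Å at the saddle point. The forecast of 2.08 Å for C8-C7 was 0.01 Å too short.

B: And the other bond?

A: The same structure has C3-C4 of length 2.12 Å at the saddle. The guess of 2.32 Å for C3-C4 proved 0.20 Å too long. The carbonyl group on the alkene lies away from the diene (exo), and the other approach is not told here.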